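Notes to self on the ethyl shift in `C[CH2:2][NH:3]/[C:9](O)=[O+:7]\[CH2-:6]`. Bond bookkeeping comes before anything else. C6-C2 forms, and C2-N3 breaks. Written out, the reaction is `C[CH2:2][NH:3]/[C:9](O)=[O+:7]\[CH2-:6]>>[H]/[N:3]=[C:9](\O)[O:7][CH2:6][CH2:2]C`.

What the drawings say: in the reactant, C9 carries three heteroatoms, namely the hydroxyl oxygen, N3 and O7. O7 is drawn with a formal positive charge and a double bond to C9, and it holds the terminal methylene C6, which is drawn with the formal negative charge. N3 has one hydrogen and the ethyl group, attached through C2. In the product `[H]/[N:3]=[C:9](\O)[O:7][CH2:6][CH2:2]C` the formal charges are gone. C2 now sits on C6, so the ethyl group and the methylene carbon make up a propyl chain on O7. N3 keeps its hydrogen. C9-N3 rises to a double bond, and C9-O7 drops to a single bond. The ethyl group travels from the nitrogen end of the N3, C9, O7, C6 chain to the carbon end.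

Questions to carry along the path. Where do C2, N3 and C6 stand at the reactant end of the bond-changing stretch, and what is the energy there? Where does the transition state lie? Do the bonds change in one go or in separate phases? How high is the barrier?

Conventions, so I do not trip over them when rereading: by bond order is meant the Wiberg bond order in the IAO basis, by charge the IAO charge. For the energies, the level is B3LYP-D3(BJ)/def2-SVP in the gas phase and the energies are given in electronic energy, unless something else is named; a barrier is counted from the minimum at the reactant end of the path.

Start at the reactant end and look at the two distances around C2, the one to N3 and the one to C6. In the calculation, 3% into the stretch of the path in which the bonds change, the electronic energy at B3LYP-D3(BJ)/def2-SVP in the gas phase stands at 16.0 kcal/mol above the minimum at the reactant end of the path; C6-C2 is 2.67 Å long (bond order 0.08), C2-N3 is 1.63 Å long (0.86).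

Next, the saddle point. Along the computed path, the transition state lies at 35% of the stretch of the path in which the bonds change. As a check on its character, judged by how far the bond changes have come, the transition state is central.

Then the progress of each bond, taken one by one. For the bond to nitrogen, C2-N3 is half changed at 33% of the stretch of the path in which the bonds change. For the new carbon-carbon bond, C6-C2 is half changed at 43% of that stretch. On the shape of the whole event, along the path the bonds change in one stage.

Now go toward the product end and look at the same two distances around C2 again, plus the energy. There, 76% into the stretch of the path in which the bonds change, the electronic energy at B3LYP-D3(BJ)/def2-SVP in the gas phase stands at 1.9 kcal/mol above the minimum at the reactant end of the path; C6-C2 is 2.17 Å long (bond order 0.84), C2-N3 is 2.36 Å long (0.07).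

Last item is the height of the climb. The path itself has a barrier of 31.1 kcal/mol in electronic energy above the minimum at the reactant end of the path at B3LYP-D3(BJ)/def2-SVP in the gas phase. The single-point refinement on the same geometries yields a barrier of 35.8 kcal/mol in electronic energy above the minimum at the reactant end of the path at ωB97M-V/def2-TZVP//B3LYP-D3(BJ)/def2-SVP in the gas phase.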